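A: Here is the step: `C=C(F)/[CH:5]=[CH:3]\[CH:1]=[CH:2]/[CH3:6]>>C=C(F)[CH2:5]/[CH:3]=[CH:1]\[CH:2]=[CH2:6]`. C6 is a methyl carbon at one end of the chain and carries H6. C5 sits at the other end of the chain and carries a vinyl group, and the carbon of that group joined to C5 bears the fluorine. None of the named atoms carries fluorine itself.

B: Which bonds must change, going by the drawing?

A: H6-C6 breaks and H6-C5 forms. Along the chain of five carbons, C5, C3, C1, C2, C6, the double bonds trade places: C3-C5 drops to a single bond, C1-C3 rises to a double bond, C2-C1 drops to a single bond, and C6-C2 rises to a double bond. The vinyl group with the fluorine stays as drawn. In the product, C5 is a carbon with two hydrogens between that group and C3, and C6 is a methylene end. The step drawn here, read from left to right, is a [1,5]-sigmatropic hydrogen shift.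

B: Where do the structures come from?

A: The saddle point and the minima on both sides were optimised at B3LYP-D3(BJ)/def2-SVP in the gas phase. B3LYP-D3(BJ)/def2-TZVP and M06-2X/6-31G(d) are single points on those same structures.

B: Two things stay open, then. How high is the barrier at each level, and how far does it differ from one level to the next?

A: For what comes, energies are given in electronic energy at B3LYP-D3(BJ)/def2-SVP in the gas phase, unless something else is named, and a barrier is counted from the reactant at its lowest located minimum.

B: What does the first of the two single-point levels do to the barrier?

A: On this saddle point, going from B3LYP-D3(BJ)/def2-SVP to B3LYP-D3(BJ)/def2-TZVP//B3LYP-D3(BJ)/def2-SVP, in electronic energy in the gas phase, moves the barrier, counted from the reactant at its lowest located minimum, by 0.4 kcal/mol, which counts as about the same.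

B: And the second single-point level?

A: For the same saddle point, going from B3LYP-D3(BJ)/def2-SVP to M06-2X/6-31G(d)//B3LYP-D3(BJ)/def2-SVP, in electronic energy in the gas phase, raises the barrier, counted from the reactant at its lowest located minimum, by 1.6 kcal/mol.

B: What are the barriers themselves, level by level?

A: In the calculation, keeping the structures of the saddle point and of the minima on both sides as B3LYP-D3(BJ)/def2-SVP gave them, the barrier in electronic energy above the reactant at its lowest located minimum in the gas phase is 40.0 kcal/mol at B3LYP-D3(BJ)/def2-SVP, 40.4 kcal/mol at B3LYP-D3(BJ)/def2-TZVP and 41.6 kcal/mol at M06-2X/6-31G(d).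

B: One question remains: where does the product lie against the reactant, level by level?

A: The step carries a reaction energy in electronic energy between the separate, relaxed molecules of the two sides at B3LYP-D3(BJ)/def2-SVP in the gas phase that comes to 6.4 kcal/mol.

B: And next?

A: Next comes a reaction energy in electronic energy between the separate, relaxed molecules of the two sides at B3LYP-D3(BJ)/def2-TZVP//B3LYP-D3(BJ)/def2-SVP in the gas phase that comes to 4.9 kcal/mol.

B: And the last one?

A: Last comes a reaction energy in electronic energy between the separate, relaxed molecules of the two sides at M06-2X/6-31G(d)//B3LYP-D3(BJ)/def2-SVP in the gas phase that comes to 5.0 kcal/mol.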